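`[BH3-:3][NH3+:9].C[C:6](C)=[N:4]c1cccc(F)c1>>[BH2:3][NH2:9].C[CH:6](C)[NH:4]c1cccc(F)c1`

`[BH3-:3][NH3+:9].C[C:6](C)=[N:4]c1ccco1>>[BH2:3][NH2:9].C[CH:6](C)[NH:4]c1ccco1`

The two reactions drawn here belong to one class: read from left to right, each is a transfer of two hydrogens from an amine borane to an imine.

The single change between the two structures is the group on N4. The 3-fluorophenyl member carries a benzene ring with fluorine at the meta position, and the 2-furyl member carries a five-membered furan ring, joined through the carbon next to the ring oxygen. Each group is bonded directly to N4, a reacting atom, and the rest of the drawing is the same in both members. The hydrogen source is ammonia borane, with B3 bonded to N9, a formal minus charge on boron and a formal plus charge on nitrogen. The other molecule is an imine of acetone: C6 bears two methyl groups and is double-bonded to N4. In both members, the H9-N9 and B3-H3 bonds break. H9 moves from nitrogen to nitrogen, forming H9-N4, and H3 moves from boron to carbon, forming H3-C6. C6-N4 drops to a single bond. The products are aminoborane, in which B3 and N9 each carry two hydrogens, and an amine in which N4 bears the former H9, an isopropyl group and the varied ring, with the former H3 on C6.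

All barriers here are electronic energies in the gas phase; both members' barriers are counted from the separated molecules; the geometries come from B3LYP-D3(BJ)/def2-SVP for both levels; which barrier is the lower is said only for gaps over 1.0 kcal/mol. At M06-2X/def2-TZVP the calculation gives 10.9 kcal/mol for the 3-fluorophenyl member and 9.9 kcal/mol for the 2-furyl member; at 1.0 kcal/mol apart the two are too close to call. At ωB97M-V/def2-TZVP, the 3-fluorophenyl member has a barrier of 12.6 kcal/mol and the 2-furyl member one of 11.1 kcal/mol; the gap is 1.5 kcal/mol, and the lower barrier is the 2-furyl member's. Going from M06-2X/def2-TZVP to ωB97M-V/def2-TZVP, the barrier of the 3-fluorophenyl member moves by +1.7 kcal/mol, that of the 2-furyl member by +1.2 kcal/mol; the gap, the 2-furyl member's barrier less the 3-fluorophenyl member's, goes from -1.0 kcal/mol to -1.5 kcal/mol: a move of 0.5 kcal/mol. For the 148 pairs counted in this class, which 122 reactions make up, a gap moves by 0.3 kcal/mol in the median where a barrier moves by 1.8 kcal/mol (sizes alone), and by 0.6 kcal/mol or less in eight pairs of ten; 90 of the pairs have a gap that is called at M06-2X/def2-TZVP: at ωB97M-V/def2-TZVP the order is kept in 80 of these, turned round in none and too close to call in 10; this pair is among those counted. As for a further pair of this class, the gap at ωB97M-V/def2-TZVP is estimated as the gap at M06-2X/def2-TZVP, plus or minus 0.6 kcal/mol in eight cases of ten; against a gap's 0.3 kcal/mol, a barrier's own median move is 1.8 kcal/mol: twice as much or more; these numbers are on the change of level alone, not on how true either level is. For this pair the gap's move is 0.5 kcal/mol: within the 0.6 kcal/mol of eight in ten; the order of the two is too close to call at M06-2X/def2-TZVP and called at ωB97M-V/def2-TZVP, with the 2-furyl member the lower.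

How often such an estimate holds was counted on some computed cases of the class; for further cases it may hold less often.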